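Look at `N#C[C:7]1=[CH:10][C@@H:5]2[CH2:11][CH2:2][C@H:3]1[C:4](C(F)(F)F)=[C:9]2[N+](=O)[O-]>>N#C[c:7]1[cH:3][c:4](C(F)(F)F)[c:9]([N+](=O)[O-])[cH:5][cH:10]1.[CH2:2]=[CH2:11]`: the bonds that have to break are C5-C11 and C3-C2, and no pair of atoms that stood apart gets joined. As drawn, from left to right, this step is a retro-Diels-Alder loss of an alkene from a bicyclooctadiene to an arene.

What sits around those two bonds? C5 and C3 are the bridgeheads, and C2 and C11 form the two-carbon bridge between them. Take that bridge away and you keep the ring C3, C4, C9, C5, C10, C7, with six carbons. C2-C11 rises to a double bond, and the bridge leaves as ethene, `C=C`. The ring stays behind as `N#Cc1ccc([N+](=O)[O-])c(C(F)(F)F)c1`.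

Now the substituents. C7 carries the cyano group, C4 the trifluoromethyl group and C9 the nitro group, while C10 carries a hydrogen. C3 has C7 and C4 as neighbours, and C5 has C9 and C10, so the two bridgeheads are different. Does that difference show in the two breaking bonds? How far has each one stretched at the saddle point, and how far has its bond order changed?

You start from C5-C11 at 1.57 Å at the reactant end of the path and C3-C2 at 1.57 Å. The saddle point, with a single imaginary frequency of 522i cm-1, has lengths of 2.15 Å for C5-C11 and 2.09 Å for C3-C2 at the transition state. What about the bond orders? Charges are IAO charges and bond orders are Wiberg bond orders in the IAO basis, at B3LYP-D3(BJ)/def2-SVP. Here the bond order of C5-C11 at the transition state, 0.44, and that of C3-C2, 0.47, are about the same, and the two breaking bonds have made 52% of their change in bond order on average at the transition state. How do the two bonds stand against each other? At the transition state, C5-C11 and C3-C2 are about equally far along. And the motion itself? In the imaginary mode, of the stretching of the two breaking bonds in the imaginary mode, C5-C11 makes up 45%.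

What is happening in the bridge at that point? The calculation has a bond order of 1.44 for C2-C11 at the transition state.

Does the path pause anywhere on the way? The path runs in one stage. Where between reactant and products does the saddle point lie? The saddle point is central.

So how high is the climb? Barriers are counted from the reactant at its lowest located minimum; unless something else is named they are given in free energy (low modes after Grimme, 1 M), in the gas phase, at ωB97X-D/def2-TZVP//B3LYP-D3(BJ)/def2-SVP. For this step the calculation gives a 34.9 kcal/mol barrier above the reactant at its lowest located minimum, in free energy (low modes after Grimme, 1 M) at ωB97X-D/def2-TZVP//B3LYP-D3(BJ)/def2-SVP in the gas phase.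

And where does the step end? With the ring and ethene apart, you arrive at a reaction energy between the separate, relaxed molecules of the two sides, in free energy (low modes after Grimme, 1 M) at ωB97X-D/def2-TZVP//B3LYP-D3(BJ)/def2-SVP in the gas phase that comes to -7.9 kcal/mol.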